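`Clc1ccc(C[C@@H]2COc3cc(Cl)cc(Cl)c3[C:6]2=[O:2])cc1.[RuH2:5]<-1<-2(<-[NH:3](CC[P]2(C)C)CC[P]1(C)C)<-[C-]#[O+]`

Hydrides sit on Ru5, H5 and an unlabelled partner, and N3 carries H3. Here is the step.

`Clc1ccc(C[C@@H]2COc3cc(Cl)cc(Cl)c3[C:6]2=[O:2])cc1.[RuH2:5]<-1<-2(<-[NH:3](CC[P]2(C)C)CC[P]1(C)C)<-[C-]#[O+]>>Clc1ccc(C[C@@H]2COc3cc(Cl)cc(Cl)c3[C@@H:6]2[O-:2])cc1.[RuH+:5]<-1<-2(<-[C-]#[O+])<-[NH:3](CC[P]1(C)C)CC[P]2(C)C`

The ligands on Ru5 at the start include carbon monoxide and an amine pincer with two dimethylphosphino arms. The ketone carbon C6 sits in a ring fused to a benzene ring with chlorines on it, and a chlorobenzyl group hangs on the ring carbon beside C6. As drawn, the step is a hydride transfer from ruthenium to a carbonyl carbon, which gives an ion pair. As the drawing has it, C6-H5 forms while Ru5-H5 breaks. OrbMol v2 (a neural network potential) produced coordinates and energies. At the start the two molecules form one complex.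

The forecaster saw the structures, the type of step, the method and a remark on the start, and no number. The forecaster judged that the other hydride, a very strong donor, left Ru5-H5 weak and H5 easy to release, and it reasoned that the electron-rich pincer added to this push while carbon monoxide took back only part of the density. It expected the chlorines and the ether oxygen on the aryl ring to stabilise the charge building on O2, and it judged that crowding at C6 cost little, as the ketone approached the hydride from outside the coordination sphere of the metal. It reasoned that N3-H3 held O2 by a hydrogen bond throughout, which kept the ketone in place and lowered the saddle point, and it expected only a modest climb. The forecaster noted that separating charge in the gas phase is normally costly, but it expected the tight contact, a strong hydrogen bond from H3 to the alkoxide and the nearby cationic metal to leave the step only slightly uphill. It reasoned that an end lying near the start and a strongly activated hydride pointed to a somewhat early saddle point, with Ru5-H5 stretched only a little and C6-H5 still long.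

OrbMol v2 aims to copy ωB97M-V/def2-TZVPD; a small network taught at that level on like steps corrected the electronic energies. Electronic energies hold no zero-point energy, while a hydrogen moves in this step. The scale is gas-phase electronic energy, from the starting minimum. The step passes over a barrier of 6.6 kcal/mol. The barrier starts from one arrangement and conformer of the partners, and a lower one may exist. On the barrier the forecaster offered 10.0 kcal/mol, which is 3.4 kcal/mol too high. The step ends 3.9 kcal/mol above its start. The same profile gives an activation barrier of 2.7 kcal/mol for the way back. The guess for end minus start, 3.0 kcal/mol, proved 0.9 kcal/mol too low. In one direction, forward or back, the barrier is near the error of the method.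

Turn now to the geometry of the transfer. C6-H5 is 1.59 Å at the top. On C6-H5 at the saddle point the forecaster said 1.60 Å, which is 0.01 Å too long. Ru5-H5 is 1.75 Å at the top. The forecast of 1.82 Å for Ru5-H5 in the transition state turned out 0.07 Å too long. O2···H3 is 2.22 Å at the top, and at the top the angle N3-H3-O2 comes to 140°. At the top N3-H3 is 1.02 Å, and O2-C6 is 1.24 Å at the top. At the top the angle Ru5-H5-C6 comes to 145°, and Ru5-N3 is 2.18 Å at the top.

The finish needs its own look. At the end H3 is still on N3 and holds O2, and the two ions lie together as a pair. The drawing omits it, but at the end H5 is still held by Ru5 as well. No bond lengths are given for the start and the end, as too few were checked. Just this one step of the cycle was calculated.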